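`CN(C)C(=O)[CH:4]=[N+:6]=[N-:7].c1coc([C:2]#[CH:8])n1>>CN(C)C(=O)[C@@H:4]1[N:6]=[N:7][C:2](c2ncco2)=[CH:8]1`

`C[CH:4]=[N+:6]=[N-:7].c1coc([C:2]#[CH:8])n1>>C[C@H:4]1[N:6]=[N:7][C:2](c2ncco2)=[CH:8]1`

One class holds both reactions shown: taken from left to right as drawn, either one is a 1,3-dipolar cycloaddition of a diazo compound to an alkyne.

Both reactions share the alkyne, in which C2 and C8 are joined by a triple bond; C2 carries an oxazole ring through that ring's carbon between oxygen and nitrogen, and C8 carries a hydrogen. Both also share the diazo unit of the other left-hand molecule, the three-atom chain of C4, N6 and N7, drawn with a formal positive charge on N6 and a formal negative charge on N7. The right-hand side of each reaction is a single molecule, free of formal charges, with a ring of five atoms: C4, N6, N7, C2 and C8. Two bonds form, C4-C8 and N7-C2, and these close the ring. No bond is drawn as broken. C4-N6 drops to a single bond, and C8-C2, a triple bond on the left-hand side, is a double bond on the right-hand side. The one group that is changed sits on C4: the dimethylcarbamoyl member has a dimethylcarbamoyl group there, bonded through its carbonyl carbon, and the methyl member has a methyl group. On the left-hand side the group stands on the carbon end of the diazo chain; on the right-hand side it stands on the ring carbon bonded to N6 and C8, which also bears a hydrogen. On both sides it sits directly on an atom whose bonds change.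

For both members the reaction energy is taken between the separate, relaxed molecules of the two sides, right-hand side less left-hand side; the four numbers rest on the structures optimised at B3LYP-D3(BJ)/def2-SVP, on which the harmonic frequencies are computed at the same level; what is compared throughout is the reaction energy at B3LYP-D3(BJ)/def2-SVP in the gas phase; reaction energies are ranked with their signs, the more negative being the lower, and not ranked at 1.0 kcal/mol or less apart; each free energy is that of ideal gases at 1 atm and 298.15 K; both reactions join two molecules into one; the entropy lost with the free motion of two molecules enters only the free energy, with a plus sign. The dimethylcarbamoyl member's reaction energy in electronic energy amounts to -51.3 kcal/mol, the methyl member's to -58.5 kcal/mol: a difference of 7.2 kcal/mol, and the methyl member lies lower. The reaction energies in free energy are -33.6 kcal/mol (the dimethylcarbamoyl member) and -40.1 kcal/mol (the methyl member): the methyl member is lower in reaction energy by 6.5 kcal/mol. The difference, the methyl member's reaction energy less the dimethylcarbamoyl member's, is what a formal exchange would cost or give: the methyl member's reaction forwards together with the dimethylcarbamoyl member's backwards. The shifts from electronic energy to free energy are +17.7 kcal/mol (the dimethylcarbamoyl member) and +18.4 kcal/mol (the methyl member); the difference between the two changes by 0.7 kcal/mol, from -7.2 kcal/mol to -6.5 kcal/mol. In this class, where 329 pairs of 315 reactions are counted, signs aside, the median is 17.5 kcal/mol for a reaction energy's shift and 0.5 kcal/mol for a difference's change, and 1.3 kcal/mol bounds the change in eight pairs out of ten; ranking is possible in electronic energy for 261 pairs: in free energy the ranking comes out the same in 231, opposite in none, too close to call in 30; this pair was itself counted. On a further pair from this class, estimate the difference in free energy by the one in electronic energy; eight times out of ten the two lie within 1.3 kcal/mol; the ranking is kept in 231 of 261 ranked pairs; single reaction energies are shifted at least twice as much, 17.5 kcal/mol against 0.5 kcal/mol in the median; the accuracy of the harmonic treatment is not what these counts test. For this pair the rule is off by 0.7 kcal/mol, a miss within the 1.3 kcal/mol that covers eight pairs in ten; the ranking is the same both times: the methyl member lies lower in electronic energy and in free energy.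

How often such an estimate holds was counted on some computed cases of the class; for further cases it may hold less often.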